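`N#[C:6][C:7](=[O:9])[CH:3]=O`

Three bonds between carbon atoms carry this reaction: C3-C6 forms, C3-C7 breaks, and C7-C6 breaks. The starting molecule is `N#[C:6][C:7](=[O:9])[CH:3]=O`. Its central carbon, C7, is a ketone carbon that holds the oxygen O9 and is joined on one side to the cyano carbon C6 and on the other to the aldehyde carbon C3. The whole change is written `N#[C:6][C:7](=[O:9])[CH:3]=O>>[O+:9]#[C-:7].N#[C:6][CH:3]=O`. C7 and O9 leave as carbon monoxide, `[C-:7]#[O+:9]`, and the two groups that C7 used to link are joined directly in `N#[C:6][CH:3]=O`. C3, C6 and C7 are the reacting atoms, and at the transition state they form a ring of three atoms. In effect the cyano group passes from C7 to C3 while C7 is released with its oxygen.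

The drawn structures leave several things open. Do the three bonds change in one stage or in several? Which of the two bonds at C7 gives way first? Where on the path does the transition state lie, and how high is it?

Some conventions are needed for the journey. For the bonds, by bond order is meant the Wiberg bond order in the IAO basis. For the energies, unless something else is named, an energy here is an electronic energy at B3LYP-D3(BJ)/def2-SVP in the gas phase, and a barrier is counted from the minimum at the reactant end of the path. On the shape of the profile, the path runs in one stage.

The place to look at on the way up is the carbon C7 with its two carbon neighbours, and the gap between C3 and C6 that has to close. The calculation gives the following state of these three contacts: at 24% of the stretch of the path in which the bonds change the electronic energy at B3LYP-D3(BJ)/def2-SVP in the gas phase is 44.1 kcal/mol above the minimum at the reactant end of the path, with C3-C6 at 2.14 Å (bond order 0.16), C3-C7 at 1.51 Å (0.93), C7-C6 at 1.89 Å (0.58).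

The question of sequence at C7 can now be put to the whole path. According to the calculation, along the path C7-C6 changes before C3-C7. The same question arises for the bond that the cyano carbon gives up and the one that it takes on, and here along the path C7-C6 changes before C3-C6.

Next comes the position of the top. The calculation finds that the transition state comes at 44% of the stretch of the path in which the bonds change. Its height comes out as a barrier of 56.1 kcal/mol in electronic energy above the minimum at the reactant end of the path at B3LYP-D3(BJ)/def2-SVP in the gas phase. A single-point energy on the same geometries gives a barrier of 54.0 kcal/mol in electronic energy above the minimum at the reactant end of the path at ωB97M-V/def2-TZVP//B3LYP-D3(BJ)/def2-SVP in the gas phase.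

What remains is the product end, where carbon monoxide is on its way out. The things to look at there are the contact between C3 and the cyano carbon C6, and the distances that separate C7 from its two former neighbours. The calculation shows that at 99% of the stretch of the path in which the bonds change the electronic energy at B3LYP-D3(BJ)/def2-SVP in the gas phase is 13.4 kcal/mol above the minimum at the reactant end of the path, with C3-C6 at 1.50 Å (bond order 0.98), C3-C7 at 2.30 Å (0.11), C7-C6 at 2.59 Å (0.03).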